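In the ketone `CCC[C:5](C1CC1)=[O:7]`, the carbonyl carbon C5 is doubly bonded to O7 and carries a propyl chain and a cyclopropyl ring. The neighbouring atoms of C5 are a methylene carbon of the chain and a methine carbon of the ring, and C5 itself bears no hydrogen. Its partner is ammonia borane, `[BH3-:4][NH3+:6]`, in which boron B4 and nitrogen N6 are directly bonded and each bears three hydrogens. B4 has a formal negative charge and N6 a formal positive charge. One hydrogen on each of these atoms is transferred: H4 on boron and H6 on nitrogen. H4 passes from boron to the carbonyl carbon: the B4-H4 bond breaks and the H4-C5 bond forms. H6 passes from nitrogen to the carbonyl oxygen: the H6-N6 bond breaks and the H6-O7 bond forms. In the same step, C5-O7 drops to a single bond. The alcohol `CCC[C@@H:5](C1CC1)[OH:7]` now has the former H4 on C5 and the former H6 on O7, and in `[BH2:4][NH2:6]` B4 and N6 each bear two hydrogens and no formal charge. We have computed 41 reactions of this reaction's class ourselves and counted them into a card (a summary in numbers, counted over reactions of one class); as drawn, each of them is a transfer of two hydrogens from an amine borane to a carbonyl group; these reactions all pair ammonia borane with an aldehyde whose formyl group stands on a saturated carbon, or a ketone, or an amine borane with formaldehyde, an aldehyde whose formyl group stands on a saturated carbon, or a ketone; they have 8 to 11 non-hydrogen atoms in all. Measured from the separated molecules, every barrier here is an electronic energy at ωB97M-V/def2-TZVP//B3LYP-D3(BJ)/def2-SVP in the gas phase. The card's barriers: median 3.4 kcal/mol; eight in ten from 1.3 kcal/mol to 7.8 kcal/mol. The card checks itself: one member is left out and estimated by the median of the rest, and so each in turn; the mean miss is 2.3 kcal/mol, and for 46% of the members the estimate comes within two kcal/mol. The other members' median gives this reaction 3.4 kcal/mol. This reaction's barrier from the calculation itself is 7.8 kcal/mol. Among the card's barriers this one lies at the upper edge of the span that holds eight of ten, within 0.1 kcal/mol of that end. By 4.4 kcal/mol the estimate is too low: a miss larger than the card's mean error, 2.3 kcal/mol. At the saddle point, for H6-O7 the card's middle eight tenths run from 1.31 Å to 1.44 Å, the card's estimate is 1.39 Å, the calculated length 1.31 Å; for H4-C5 the card's middle eight tenths run from 1.37 Å to 1.42 Å, the card's estimate is 1.40 Å, the calculated length 1.39 Å; for H6-N6 the card's middle eight tenths run from 1.11 Å to 1.18 Å, the card's estimate is 1.13 Å, the calculated length 1.18 Å; for B4-H4 the card's middle eight tenths run from 1.35 Å to 1.38 Å, the card's estimate is 1.36 Å, the calculated length 1.36 Å.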